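What happens to the atoms of this ring on the way to the two products, and what does the step come to in numbers?

In the ring `CC(C)[C:3]1=[CH:4][C@H:5](C)[N:1]=[N:9][CH2:7]1` an isopropyl group sits on C3 and a methyl group on C5, and the nitrogens N1 and N9 lie between C5 and C7. On the other side of the arrow stand the diene `CC(C)[C:3](/[CH:4]=[CH:5]/C)=[CH2:7]` and dinitrogen, `[N:9]#[N:1]`. As drawn, from left to right, this step is a retro-Diels-Alder loss of dinitrogen from a 3,6-dihydropyridazine to a diene.

The reactant is a ring of six atoms, four of them carbon and two nitrogen. C5 also carries one hydrogen and is a stereocentre as drawn, C7 carries two hydrogens, and C4 carries one. Two bonds break: C5-N1 and C7-N9. Each of them ties a ring carbon to a ring nitrogen, and with both gone the two nitrogens form a molecule of their own. No pair of atoms that is unbonded in the reactant is bonded on the product side; the drawn changes among the remaining bonds are changes of order. C5-C4 rises to a double bond, C3-C7 rises to a double bond, and C4-C3 drops to a single bond. N9-N1, drawn double in the ring, stands as a triple bond in dinitrogen. C7 is now a methylene end of the diene. C5 is no longer a stereocentre, and the double bond C5-C4 is drawn trans.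

Throughout this class one molecule becomes two; both reaction energies are differences between the separate, relaxed molecules of the two sides, product side less reactant side; the level is B3LYP-D3(BJ)/def2-SVP in the gas phase, for geometries and harmonic frequencies too. For this step the calculation gives a reaction energy of -30.3 kcal/mol in electronic energy and of -34.1 kcal/mol with zero-point energy: its correction is -3.8 kcal/mol. The correction is a change in zero-point energy, the energy that every vibration keeps even at absolute zero: one molecule ends as two, so some vibrations have turned into free motion, and the product side holds less zero-point energy. Leaving the class aside and counting all 8,144 computed steps in which one molecule becomes two, none larger than 24 non-hydrogen atoms, the corrections have their median at -3.8 kcal/mol; -5.0 kcal/mol to -2.4 kcal/mol holds four in five; without a class to go by, the estimate is the electronic reaction energy less 3.8 kcal/mol, give or take 1.4 kcal/mol. Among 345 counted steps of this class the median correction is -4.0 kcal/mol; -4.3 kcal/mol to -3.7 kcal/mol holds four in five; this step's own correction lies inside that range. The finer rule puts the reaction energy with zero-point energy of a further step of the class at its electronic reaction energy less 4.0 kcal/mol, margin 0.3 kcal/mol (how far that range reaches from its median); a margin here is on the correction alone, not on the reaction energy's own accuracy. On this step the rule by the count of molecules gives -34.1 kcal/mol, which is the computed value to the tenth. The class's rule, worked likewise: -30.3 kcal/mol less 4.0 kcal/mol gives -34.3 kcal/mol, 0.2 kcal/mol from the computed -34.1 kcal/mol, inside the class's margin of 0.3 kcal/mol; on this step the rule by the count of molecules is the closer of the two.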